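In `CO[C:9]1=[CH:7][C:8](=O)[C@@H:1]1[Si](C)(C)C>>CO/[C:9]([CH:7]=[C:8]=O)=[CH:1]/[Si](C)(C)C`, which bonds have to change, and how high is the barrier to that change?

Start with the one bond that has to be broken: C8-C1 breaks. It is a single bond of the ring, and it joins the carbonyl carbon C8 to C1, the ring carbon that carries a hydrogen and the trimethylsilyl group. No bond has to be made between atoms that were unconnected: every other change lies in the order of a bond that is already there.

Walk round the reactant to see those changes. It has a four-membered ring of C1, C9, C7 and C8. C9 carries the methoxy group and is doubly bonded to C7, which carries one hydrogen. C8 carries the carbonyl oxygen and closes the ring to C1.

Now take away the link between C8 and C1. Each of these two carbons has lost a neighbour, and each makes up for it with a double bond. C8-C7 rises to a double bond, so C8 ends up with two double bonds, one to C7 and one to oxygen: that is the ketene end of the product. C9-C1 rises to a double bond. C9 can carry only one double bond here, so C7-C9 drops to a single bond.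

The product is an open chain that runs from C1 through C9 and C7 to C8 and on to oxygen. The methoxy group is still on C9 and the trimethylsilyl group is still on C1. As drawn, these two groups stand on opposite sides of the double bond C9-C1. C1 is a stereocentre in the reactant as drawn, and in the product it is a doubly bonded carbon with one hydrogen. Every atom of the reactant is still present, so the step is an isomerisation.

No structure was relaxed in a solvent: each number there rests on single points at the gas-phase geometries and is set against the gas phase; energies are electronic, at B3LYP-D3(BJ)/def2-SVP, the barrier counted from the minimum at the reactant end of the path; 0.5 kcal/mol or less counts as about the same. The calculation gives the ring opening a barrier of 21.1 kcal/mol in the gas phase. With the conductor-like model, acetonitrile raises the barrier by 2.2 kcal/mol; toluene raises it by 1.2 kcal/mol. With SMD, acetonitrile raises the barrier by 2.2 kcal/mol; toluene raises it by 1.5 kcal/mol. The conductor-like model and SMD lie within 0.5 kcal/mol of each other in the barrier, for each solvent. C8 keeps its oxygen in the reactant and in the product. The charges are IAO charges. The labelled atoms are C1, C7, C8 and C9, the carbons of the drawn reactant's ring, and at them C8-C1 breaks, C8-C7 and C9-C1 each rise to a double bond, and C7-C9 drops to a single bond. At the transition state the labelled atoms bear 0.21 e more charge, signs aside, than at the reactant end of the path. Of every 100 steps computed alike whose labelled atoms bear over 0.10 e more charge, signs aside, at the transition state, acetonitrile in the conductor-like model lowers the barrier in 64, leaves it about the same in 20 and raises it in 16: this step is one of the 16 with the higher barrier; in SMD acetonitrile raises this step's barrier.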